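Groups on the reacting atoms first, straight off the drawing: `N#CC/[CH:4]=[CH:8]/[CH2:5][B:1]1OCCO1>>N#CC[C@H:4]([CH:8]=[CH2:5])[B:1]1OCCO1`. The step drawn here, read from left to right, is a 1,3-borotropic shift of an allylboron compound. On the left stands an open chain of five carbons, with a cyano group at one end and a boron at the other. The boron belongs to a five-membered ring made up of itself, two oxygens and two carbons. C4 carries a hydrogen and a cyanomethyl group and is double-bonded to C8, and that double bond is drawn trans. C8 carries a hydrogen as well. C5 is a methylene group between C8 and B1, and B1 has two ring oxygens as its other neighbours. On the right, the chain is branched at C4. This carbon now has four different partners: its hydrogen, the cyanomethyl group, B1 and C8. The drawing gives it one defined configuration, which makes C4 a stereocentre. C8 still has its hydrogen, and C5 is now a methylene end, with the two making up a vinyl group on C4. The new bond is B1-C4, and B1-C5 is lost. C5-C8 rises to a double bond. C8-C4 drops to a single bond. Reaction energies are differences between the reactant and the product, each at its lowest located minimum; one set of geometries, optimised at B3LYP-D3(BJ)/def2-SVP, serves both levels; all energies are electronic energies in the gas phase. This step's reaction energy reads 3.3 kcal/mol at B3LYP/def2-SVP and 1.5 kcal/mol at B3LYP-D3(BJ)/def2-SVP, a shift of -1.8 kcal/mol. Among the 211 steps counted for this class, the median shift is -1.9 kcal/mol and eight of ten fall between -2.9 kcal/mol and -0.8 kcal/mol; among those counted, this step lies inside that span. Given a further step of the class, its reaction energy at B3LYP/def2-SVP less 1.9 kcal/mol stands for the one at B3LYP-D3(BJ)/def2-SVP, with a margin of 1.1 kcal/mol, that span's farthest reach from its median; that margin is on the change of level alone. This step by the rule: 3.3 kcal/mol less 1.9 kcal/mol comes to 1.4 kcal/mol, where B3LYP-D3(BJ)/def2-SVP gives 1.5 kcal/mol, 0.1 kcal/mol away, inside the margin.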